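What sits at the reacting atoms in `CC(C)(CC#N)[C:8]#[CH:7].C1CO[BH:6]O1>>CC(C)(CC#N)[C:8](=[CH2:7])[B:6]1OCCO1`: C7 is the terminal alkyne carbon and carries one hydrogen, and C8, the internal alkyne carbon, carries a quaternary carbon. That neighbour bears two methyl groups and a methylene whose other end is the cyano group. The alkyne partner, `[CH:7]#[C:8]C(C)(C)CC#N`, has its triple bond at one end of the chain and the cyano group at the other, with the quaternary carbon and the methylene between them. B6 carries H6 and two oxygens. The boron partner, `[BH:6]1OCCO1`, is a five-membered ring of one boron, two oxygens and two methylene carbons. As drawn, from left to right, this step is a hydroboration of an alkyne by a free monomeric borane, boron and hydrogen adding to one side over four centres. C8-B6 forms at the internal carbon, C7-H6 forms at the terminal one, and B6-H6 breaks. C8-C7, a triple bond in the alkyne, is drawn as a double bond in the product. In `[CH2:7]=[C:8]([B:6]1OCCO1)C(C)(C)CC#N`, C7 is a methylene end with two hydrogens, and C8 bears the boron ring, the quaternary carbon and the new double bond. B6 now bears C8 in place of H6. Both barriers are electronic energies in the gas phase, counted from the separated molecules, on geometries from B3LYP-D3(BJ)/def2-SVP. At M06-2X/def2-TZVP this step's barrier is 34.1 kcal/mol, at ωB97M-V/def2-TZVP 33.3 kcal/mol: a move by -0.8 kcal/mol. Computed alike, 126 steps of its class show a median move of -0.7 kcal/mol; the middle eight tenths reach from -1.6 kcal/mol to -0.2 kcal/mol: this step lies inside that span. In size the class's median move, -0.7 kcal/mol, stays under the allowance, so the allowance matters more; the barrier at ωB97M-V/def2-TZVP of a next step computed alike is estimated by its barrier at M06-2X/def2-TZVP with the class's median added, give or take 0.9 kcal/mol: it held in eight of ten or more of these steps. Taken as it is, this step's barrier at M06-2X/def2-TZVP misses the one at ωB97M-V/def2-TZVP by 0.8 kcal/mol; the sum comes to 33.4 kcal/mol with the median, 0.1 kcal/mol away: within the allowance. The 126 steps counted do not include this step.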